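`C1CC1/[C:5]([CH3:8])=[CH:9]/[CH:3]=[O:6]`

I start with what is drawn. C5 carries a cyclopropyl ring and the methyl carbon C8. C5 is double-bonded to C9. C9 is joined to C3, the aldehyde carbon, and C3 is double-bonded to O6. H8 sits on C8. I write the step out: `C1CC1/[C:5]([CH3:8])=[CH:9]/[CH:3]=[O:6]>>C1CC1[C:5](=[CH2:8])/[CH:9]=[CH:3]\[OH:6]`. As drawn, from left to right, this step is a [1,5] sigmatropic shift of hydrogen from a methyl group, cis to the carbonyl group, to the oxygen of an enone or enal, giving a dienol.

I commit to the bookkeeping. The H8-C8 bond breaks. The H8-O6 bond forms. C8-C5 rises to a double bond, and C9-C3 rises to a double bond. C5-C9 drops to a single bond, and C3-O6 drops to a single bond. The cyclopropyl ring is drawn alike on both sides.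

What would the structures alone lead someone to expect? The forecaster reasoned that the hydrogen would have to pass through a partly broken and partly formed arrangement while the carbon skeleton bent into a ring. The forecaster expected the oxygen end to ease that passage only slightly. The forecaster thought the cyclopropyl group should trim the barrier a little. The forecaster argued that losing the strong carbonyl bond would be costly. It reasoned that the extended conjugation of the dienol and the cyclopropyl group would repay this only in part. The forecaster concluded that the step should be clearly uphill.

I fix the frame for the energies: the setting, unless another is named: electronic energy, ωB97M-V/def2-TZVP//B3LYP-D3(BJ)/def2-SVP, the gas phase, with a barrier measured from the reactant at its lowest located minimum. How high is the saddle point? The calculation gives a barrier that comes to 29.3 kcal/mol in electronic energy above the reactant at its lowest located minimum at ωB97M-V/def2-TZVP//B3LYP-D3(BJ)/def2-SVP in the gas phase. The blind forecast of 33.0 kcal/mol for the barrier in electronic energy above the reactant at its lowest located minimum at ωB97M-V/def2-TZVP//B3LYP-D3(BJ)/def2-SVP in the gas phase proved 3.7 kcal/mol too high.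

Now I walk through the kinds of energy, one at a time. Zero-point energy comes in, and I write down a barrier that comes to 26.9 kcal/mol in electronic energy with zero-point energy above the reactant at its lowest located minimum at ωB97M-V/def2-TZVP//B3LYP-D3(BJ)/def2-SVP in the gas phase. The enthalpy of activation is the enthalpy of the saddle point minus the enthalpy of the reactant, each with its thermal terms included. For this saddle point I record a barrier that comes to 26.1 kcal/mol in enthalpy above the reactant at its lowest located minimum at ωB97M-V/def2-TZVP//B3LYP-D3(BJ)/def2-SVP in the gas phase. Free energy is next, and the calculation has a barrier that comes to 28.4 kcal/mol in free energy (harmonic, 1 atm) above the reactant at its lowest located minimum at ωB97M-V/def2-TZVP//B3LYP-D3(BJ)/def2-SVP in the gas phase. On the other standard state it shows a barrier that comes to 28.4 kcal/mol in free energy (harmonic, 1 M) above the reactant at its lowest located minimum at ωB97M-V/def2-TZVP//B3LYP-D3(BJ)/def2-SVP in the gas phase. The low modes get their own treatment, which brings a barrier that comes to 27.9 kcal/mol in free energy (low modes after Grimme, 1 atm) above the reactant at its lowest located minimum at ωB97M-V/def2-TZVP//B3LYP-D3(BJ)/def2-SVP in the gas phase. Its standard-state counterpart is a barrier that comes to 27.9 kcal/mol in free energy (low modes after Grimme, 1 M) above the reactant at its lowest located minimum at ωB97M-V/def2-TZVP//B3LYP-D3(BJ)/def2-SVP in the gas phase.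

Now the zero of the count. The end of the path is a starting point of its own, and there I find a barrier that comes to 29.3 kcal/mol in electronic energy above the minimum at the reactant end of the path at ωB97M-V/def2-TZVP//B3LYP-D3(BJ)/def2-SVP in the gas phase.

Where does the step lead? I note a reaction energy of 12.1 kcal/mol in electronic energy between the minima at the two ends of the path at B3LYP-D3(BJ)/def2-SVP in the gas phase. I also note a reaction energy of 10.5 kcal/mol in electronic energy between the minima at the two ends of the path at ωB97M-V/def2-TZVP//B3LYP-D3(BJ)/def2-SVP in the gas phase. I close on a reaction energy of 9.7 kcal/mol in electronic energy between the reactant and the product, each at its lowest located minimum at ωB97M-V/def2-TZVP//B3LYP-D3(BJ)/def2-SVP in the gas phase. The blind forecast of 9.0 kcal/mol for the reaction energy in electronic energy between the reactant and the product, each at its lowest located minimum at ωB97M-V/def2-TZVP//B3LYP-D3(BJ)/def2-SVP in the gas phase proved 0.7 kcal/mol too low, which counts as a hit.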